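`C=CC[N+:8](=[CH2:5])[O-:2].Fc1ccc([C:6]#[CH:7])cc1`

Two bonds have to be made in this step, C5-C7 and O2-C6, and no drawn bond is broken outright: `C=CC[N+:8](=[CH2:5])[O-:2].Fc1ccc([C:6]#[CH:7])cc1>>C=CC[N:8]1[CH2:5][CH:7]=[C:6](c2ccc(F)cc2)[O:2]1`. As drawn, from left to right, this step is a 1,3-dipolar cycloaddition of a nitrone to an alkyne.

In one molecule, `C=CC[N+:8](=[CH2:5])[O-:2]`, C5 is a methylene end, double-bonded to N8, and N8 carries a formal positive charge while O2, bonded to it, carries a formal negative one. N8 also bears an allyl group, drawn unchanged on both sides of the arrow. In the other molecule, `[CH:7]#[C:6]c1ccc(F)cc1`, C6 and C7 are the two carbons of the triple bond: C6 bears the para-fluorophenyl ring and C7 bears a hydrogen. The labels fix the connectivity: C5 is to join C7, the terminal carbon, and O2 is to join C6, the carbon that holds the ring.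

The product, `C=CC[N:8]1[CH2:5][CH:7]=[C:6](c2ccc(F)cc2)[O:2]1`, holds a ring of five atoms, running N8, C5, C7, C6, O2 and back to N8. In it C5-N8 drops to a single bond, and C7-C6 is drawn as a double bond where the alkyne has a triple bond. N8-O2 is drawn as a single bond on both sides, and the two formal charges are gone from the drawing.

What the drawing leaves open is how the energy runs along the path and how the two new bonds are timed against each other. Those are questions for the calculation. Unless the sentence names something else, read every energy as electronic energy at B3LYP-D3(BJ)/def2-SVP in the gas phase and every barrier as measured from the complex of the two partners. Throughout, the bond orders are of Wiberg's kind, in the IAO basis.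

Take the pairs C5 with C7 and O2 with C6, the atoms of the two new bonds. In the calculation, 4% of the way along the stretch of the path in which the bonds change, the electronic energy at B3LYP-D3(BJ)/def2-SVP in the gas phase lies 7.6 kcal/mol above the complex of the two partners; C5-C7 measures 2.63 Å (bond order 0.07), O2-C6 measures 2.54 Å (0.06).

Where does the transition state lie? 37% of the stretch of the path in which the bonds change lies before the transition state. The computed climb to it comes out as a barrier of 14.6 kcal/mol at B3LYP-D3(BJ)/def2-SVP in the gas phase, in electronic energy, above the complex of the two partners. Beside it stands a barrier of 17.8 kcal/mol at ωB97M-V/def2-TZVP//B3LYP-D3(BJ)/def2-SVP in the gas phase, in electronic energy, above the complex of the two partners.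

How far have the two forming bonds come there? The two forming bonds have made 30% of their change in bond order at the transition state, on average: by that measure (under 40% early, over 60% late) it is early; where it lies on the way, in per cent of the stretch, is another measure.

Do C5-C7 and O2-C6 change together, or one after the other? Along the path O2-C6 lags behind C5-C7. In detail, C5-C7 reaches half of its change at 45% of the stretch of the path in which the bonds change, and O2-C6 reaches half of its change at 61% of that stretch. Along the path the bonds change in one stage.

The next point to read concerns the same atoms, C5 with C7 and O2 with C6. 96% of the way along the stretch of the path in which the bonds change, the electronic energy at B3LYP-D3(BJ)/def2-SVP in the gas phase lies 30.3 kcal/mol below the complex of the two partners; C5-C7 measures 1.54 Å (bond order 0.99), O2-C6 measures 1.51 Å (0.92). From the point at 96% of that stretch the energy has 14.2 kcal/mol yet to fall to the minimum at the product end of the path. The calculation assigns the step a -44.5 kcal/mol reaction energy at B3LYP-D3(BJ)/def2-SVP in the gas phase, in electronic energy, between the minima at the two ends of the path.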